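Which bonds change in `CCOC(=O)/[C:6]([CH3:3])=[CH:8]/[C:1](C)=[O:7]>>CCOC(=O)[C:6](=[CH2:3])/[CH:8]=[C:1](/C)[OH:7]`, and what barrier does this step carry?

H3-O7 forms and H3-C3 breaks: H3 passes from C3 to O7. As drawn, from left to right, this step is a [1,5] sigmatropic shift of hydrogen from a methyl group, cis to the carbonyl group, to the oxygen of an enone or enal, giving a dienol. The reactant is an ethyl ester in which C6 bears the ester group and the methyl carbon C3, and is joined by a double bond to C8. C8 carries one hydrogen and is bonded to the carbonyl carbon C1, which bears a methyl group of its own and the oxygen O7. H3 is one of the three hydrogens on C3. The chain C3, C6, C8, C1, O7 links the carbon that gives up H3 to the oxygen that takes it. Along that chain C3-C6 rises to a double bond, C6-C8 drops to a single bond, C8-C1 rises to a double bond and C1-O7 drops to a single bond, which leaves C3 as a methylene end and O7 as a hydroxyl oxygen on C1.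

The geometries come from B3LYP-D3(BJ)/def2-SVP; the barriers, electronic energies in the gas phase, count from the reactant at its lowest located minimum. 28.9 kcal/mol at B3LYP-D3(BJ)/def2-SVP, 29.7 kcal/mol at B3LYP-D3(BJ)/def2-TZVP: this step's barrier moves by +0.8 kcal/mol between the two. Its class, 225 steps computed alike, has a median of +1.1 kcal/mol for that change, with eight of ten from +0.7 kcal/mol to +1.7 kcal/mol: this step lies inside that span. For a next step of this class computed alike, add the class's median to its barrier at B3LYP-D3(BJ)/def2-SVP and allow 0.6 kcal/mol either way for the barrier at B3LYP-D3(BJ)/def2-TZVP: in the class itself that held for eight of ten or more of the steps. With nothing added this step's barriers at B3LYP-D3(BJ)/def2-SVP and at B3LYP-D3(BJ)/def2-TZVP lie 0.8 kcal/mol apart; after the median is added the sum, 30.0 kcal/mol, stands 0.3 kcal/mol away, within the allowance. The 225 steps counted include this step.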